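`COC(=O)[C:2](C#N)=[N+:7]=[N-:1].C[C:9](C)=[N:6]C(F)(F)F`

Two bonds to make: C2-C9 and N1-N6, in `COC(=O)[C:2](C#N)=[N+:7]=[N-:1].C[C:9](C)=[N:6]C(F)(F)F>>COC(=O)[C@:2]1(C#N)[N:7]=[N:1][N:6](C(F)(F)F)[C:9]1(C)C`. No bond breaks outright in the drawing. C2-N7 drops to a single bond, C9-N6 drops to a single bond, and C2, N7, N1, N6 and C9 end up in a ring of five atoms. C2 carries the ester group and the cyano group, C9 its two methyl groups, N6 the trifluoromethyl group, and all of these stay where they are.

As drawn, from left to right, this step is a 1,3-dipolar cycloaddition of a diazo compound to an imine.

Note to self, the thing I keep mixing up: this one saddle point carries several barriers, all of them correct. How high is it? In which kind of energy? Which term moves the number, and which way? And counted from where?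

Start with the plain setting. The setting, unless another is named: electronic energy, ωB97M-V/def2-TZVP//B3LYP-D3(BJ)/def2-SVP, the gas phase, with a barrier measured from the separated molecules. Here the saddle point stands at a barrier of 26.1 kcal/mol above the separated molecules, in electronic energy at ωB97M-V/def2-TZVP//B3LYP-D3(BJ)/def2-SVP in the gas phase.

Now the kinds of energy, one at a time. Zero-point energy is the vibrational energy a molecule keeps even in its lowest vibrational state. With that term included, the calculation has a barrier of 27.5 kcal/mol above the separated molecules, in electronic energy with zero-point energy at ωB97M-V/def2-TZVP//B3LYP-D3(BJ)/def2-SVP in the gas phase. Next comes enthalpy, with a barrier of 26.6 kcal/mol above the separated molecules, in enthalpy at ωB97M-V/def2-TZVP//B3LYP-D3(BJ)/def2-SVP in the gas phase. The harmonic treatment brings a barrier of 42.5 kcal/mol above the separated molecules, in free energy (harmonic, 1 atm) at ωB97M-V/def2-TZVP//B3LYP-D3(BJ)/def2-SVP in the gas phase. Swap in Grimme's treatment of the low modes and the figure is a barrier of 42.9 kcal/mol above the separated molecules, in free energy (low modes after Grimme, 1 atm) at ωB97M-V/def2-TZVP//B3LYP-D3(BJ)/def2-SVP in the gas phase. The final switch is the standard state: the harmonic treatment comes to a barrier of 40.6 kcal/mol above the separated molecules, in free energy (harmonic, 1 M) at ωB97M-V/def2-TZVP//B3LYP-D3(BJ)/def2-SVP in the gas phase, and the low-mode treatment to a barrier of 41.0 kcal/mol above the separated molecules, in free energy (low modes after Grimme, 1 M) at ωB97M-V/def2-TZVP//B3LYP-D3(BJ)/def2-SVP in the gas phase.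

Now the zero of the count. How far apart do the two starting points lie? Counted from the complex of the two partners the barrier in electronic energy at B3LYP-D3(BJ)/def2-SVP in the gas phase is 13.0 kcal/mol higher than counted from the separated molecules. Keep basis-set superposition in mind: with a double-zeta basis, partners that sit close use each other's basis functions, so the complex and the saddle point both come out a few kcal/mol too low relative to the separated molecules. The saddle point then stands at a barrier of 35.1 kcal/mol above the complex of the two partners, in electronic energy at ωB97M-V/def2-TZVP//B3LYP-D3(BJ)/def2-SVP in the gas phase. The free-energy companion is a barrier of 37.7 kcal/mol above the complex of the two partners, in free energy (low modes after Grimme, 1 atm) at ωB97M-V/def2-TZVP//B3LYP-D3(BJ)/def2-SVP in the gas phase.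

Where does the step lead, once the ring is closed?

The step has a reaction energy that comes to -0.8 kcal/mol between the minima at the two ends of the path, in electronic energy at ωB97M-V/def2-TZVP//B3LYP-D3(BJ)/def2-SVP in the gas phase. The same path has a reaction energy that comes to 5.6 kcal/mol between the minima at the two ends of the path, in electronic energy at B3LYP-D3(BJ)/def2-SVP in the gas phase.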